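The furan `CC[c:4]1[cH:5][cH:1][cH:6]o1` carries an ethyl group on C4, one of the two ring carbons next to the oxygen; the other, C6, bears only hydrogen. In `N#C/[CH:9]=[CH:7]\C#N` each carbon of the double bond, C7 and C9, holds a cyano group. In the product `CC[C@@:4]12[CH:5]=[CH:1][C@@H:6](O1)[C@@H:7](C#N)[C@H:9]2C#N` the bonds C4-C9 and C6-C7 are new bonds, C5-C1 rises to a double bond, and C4-C5, C1-C6 and C9-C7 drop to single bonds. The reacting atoms form a ring of six atoms at the saddle point, and the approach is exo.

How high should the climb be? The forecaster reasoned that the furan would have to give up part of its ring stabilization on the way to the saddle point. It reasoned further that the ethyl group should push electron density into the furan, and that the cyano groups should pull density from the double bond. From this electronic pairing it expected a barrier clearly below that of a partner without such groups.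

What should the step release? The forecaster thought that two new single bonds would outweigh the lost ring stabilization, and it expected an adduct that lies below the reactants.

Before any value is quoted, a convention: energies are given in electronic energy at ωB97M-V/def2-TZVP//B3LYP-D3(BJ)/def2-SVP in the gas phase, unless something else is named, and a barrier is counted from the separated molecules. For this saddle point the calculation gives a barrier in electronic energy above the separated molecules at ωB97M-V/def2-TZVP//B3LYP-D3(BJ)/def2-SVP in the gas phase that comes to 14.1 kcal/mol. On the height of the climb, the blind forecast of 16.0 kcal/mol for the barrier in electronic energy above the separated molecules at ωB97M-V/def2-TZVP//B3LYP-D3(BJ)/def2-SVP in the gas phase was 1.9 kcal/mol too high, which counts as a hit.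

Across the whole step the computed result is a -14.7 kcal/mol reaction energy in electronic energy between the separate, relaxed molecules of the two sides at ωB97M-V/def2-TZVP//B3LYP-D3(BJ)/def2-SVP in the gas phase. The blind forecast of -13.0 kcal/mol for the reaction energy in electronic energy between the separate, relaxed molecules of the two sides at ωB97M-V/def2-TZVP//B3LYP-D3(BJ)/def2-SVP in the gas phase was 1.7 kcal/mol too high, which counts as a hit.

From where else can the climb be counted? The two partners form a complex on their way, and from that starting point the same saddle point has a barrier in electronic energy above the complex of the two partners at ωB97M-V/def2-TZVP//B3LYP-D3(BJ)/def2-SVP in the gas phase that comes to 20.6 kcal/mol.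

What do other levels make of the same geometries? Set side by side, keeping the structures of the saddle point and of the minima on both sides as B3LYP-D3(BJ)/def2-SVP gave them, the barrier in electronic energy above the separated molecules in the gas phase is 12.5 kcal/mol at B3LYP-D3(BJ)/def2-SVP, 21.1 kcal/mol at B3LYP/6-31G(d), 11.3 kcal/mol at B3LYP-D3(BJ)/6-31G(d), 7.9 kcal/mol at PBE0-D3(BJ)/def2-SVP and 14.1 kcal/mol at ωB97M-V/def2-TZVP. Each can also be set against the geometry's own level. For the first of them, in electronic energy in the gas phase, the change from B3LYP-D3(BJ)/def2-SVP to B3LYP/6-31G(d)//B3LYP-D3(BJ)/def2-SVP raises the barrier, counted from the separated molecules, by 8.6 kcal/mol. With the other basis, in electronic energy in the gas phase, the change from B3LYP-D3(BJ)/def2-SVP to B3LYP-D3(BJ)/6-31G(d)//B3LYP-D3(BJ)/def2-SVP lowers the barrier, counted from the separated molecules, by 1.2 kcal/mol. With the other functional, in electronic energy in the gas phase, the change from B3LYP-D3(BJ)/def2-SVP to PBE0-D3(BJ)/def2-SVP//B3LYP-D3(BJ)/def2-SVP lowers the barrier, counted from the separated molecules, by 4.6 kcal/mol.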